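Bonds to make and break in `C[C@@H:6]1[S:3][CH:2]=[C:8]1c1ccccn1>>C/[CH:6]=[C:8](\c1ccccn1)[CH:2]=[S:3]`: S3-C6 is the one that breaks, and no bond forms between atoms that start apart. As drawn, from left to right, this step is a four-electron ring opening of a 2H-thiete. The reactant has a four-membered ring of C6, S3, C2 and C8: one sulfur atom and three carbons. S3 is singly bonded to both C6 and C2. C2-C8 is the ring's double bond, and C2 carries one hydrogen. C8 is singly bonded to C6 and carries a pyridine ring, attached through the carbon next to the pyridine nitrogen. C6 is the ring's stereocentre, with a methyl group and a hydrogen on it. Note for later: once S3-C6 breaks, the ring is open and the product is an open chain. S3-C2 rises to a double bond, C8-C6 rises to a double bond, and C2-C8 drops to a single bond. New in the product: C2 and S3 now make a thioaldehyde group on C8, and the alkene C8-C6 has, as drawn, the methyl group on the same side as the pyridine ring and C2 on the opposite side. C6 is no longer a stereocentre. The class here is one where one molecule passes through the saddle point; the barriers stand above the reactant at its lowest located minimum, and B3LYP-D3(BJ)/def2-SVP supplied energies, geometries and harmonic frequencies, for an ideal gas at 298.15 K and 1 atm. To reach a free energy of activation the electronic barrier is corrected for zero-point energy, for thermal enthalpy and, through minus the temperature times its change, for entropy. In free energy the barrier of this step reads 20.4 kcal/mol, in electronic energy 21.9 kcal/mol: they differ by the correction, -1.5 kcal/mol. A lone molecule gives up neither its translation nor much of its rotation on the way up, so the entropy term stays small: -0.2 kcal/mol. In the 106 steps counted for this class the median correction is -1.2 kcal/mol, four in five from -1.9 kcal/mol to -0.5 kcal/mol; this step's correction lies inside that range. The rule to carry over: electronic barrier less 1.2 kcal/mol gives the barrier in free energy, within 0.7 kcal/mol for at least four in five counted steps. Here: 20.7 kcal/mol with the median correction, 20.4 kcal/mol by the calculation: 0.3 kcal/mol apart, inside the margin.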